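One step lies in front of me, and I write it down: `n1c(c(c2nc(CC)cc(CC)n12)-c1ccc(O)cc1)-[c:3]1[cH:9][c:2](O)ccc1.[CH3:4]>>C1[C:3]([C@H:9]([CH3:4])[C:2](O)=CC=1)c1nn2c(nc(CC)cc2CC)c1-c1ccc(O)cc1`. The forecaster thought that the ring carbon C9 would change from planar to tetrahedral as the methyl carbon C4 bonds to it. The change drawn is an attack of a small carbon radical on a ring carbon of a six-membered aromatic ring.

I read the drawing next. C9 carries one hydrogen. C9 lies between C2, which bears the hydroxyl group, and C3, which bears the fused heteroaromatic unit. One bond forms, C9-C4. In the drawn product, C3-C9 and C2-C9 each drop to a single bond. I commit to that reading and go back to the forecaster.

The forecaster reasoned that the ring would lose its aromatic character at C9. That loss should impose a barrier, even on a step expected to release energy. The forecaster reasoned that the spin in the adduct would reach C3 directly. It argued that the attached heteroaromatic system would then share that spin. This should help the adduct and, to a lesser extent, the transition state. The forecaster judged that the hydroxyl group on C2 would offer little help. From all this it expected a barrier a little below that for methyl addition to a plain benzene ring. The transition state should be early for such a step. The forecaster concluded that the forming C9-C4 bond would be long there.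

Now I leave the forecast and take the numbers one at a time. The neural network potential OrbMol v2 yielded both energies and geometries. Counting starts at the separate molecules, in gas-phase electronic energy.

How high is the climb? I get a barrier of 7.1 kcal/mol. The blind guess of 7.0 kcal/mol for the barrier was 0.1 kcal/mol too low. For the whole step, I write down a reaction energy of -18.8 kcal/mol between the isolated, relaxed molecules of both sides. A single starting conformer lies behind the barrier.

Now the ring around C9. I see C3-C9 measuring 1.39 Å at the reactant end, with C2-C9 at 1.39 Å at the reactant end. Then I find C3-C9 measuring 1.42 Å at the saddle, beside C2-C9 at 1.41 Å at the saddle. The calculation goes on to C3-C9 measuring 1.51 Å at the path's product end, next to C2-C9 measuring 1.50 Å at the path's product end.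

One bond remains, the new one. I note C9-C4 at 1.55 Å at the product end of the path. The optimised saddle point shows a C9-C4 length of 2.21 Å at the saddle. The guess of 2.30 Å for C9-C4 came out 0.09 Å too long. The potential was built to copy ωB97M-V with def2-TZVPD. To agree with DFT on similar steps, the energy of the separated reactants was raised by four tenths of a kcal/mol.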